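`[BH3-:9][NH3+:4].N#CC[N:1]=[CH2:5]>>[BH2:9][NH2:4].N#CC[NH:1][CH3:5]`

`[BH3-:9][NH3+:4].C[Si](C)(C)C[N:1]=[CH2:5]>>[BH2:9][NH2:4].C[Si](C)(C)C[NH:1][CH3:5]`

The pair shown is made of two reactions of a single class: from left to right as drawn, a transfer of two hydrogens from an amine borane to an imine each time.

The single change between the two structures stands on N1: a cyanomethyl group in the cyanomethyl member, a (trimethylsilyl)methyl group in the (trimethylsilyl)methyl member. On the left-hand side of each reaction stand the amine borane, with B9 carrying H9, N4 carrying H4 and a formal charge on both of these atoms, and an imine whose N1 is double-bonded to the methylene carbon C5. On the right-hand side stand a neutral molecule of B9 and N4 and a secondary amine, with the former H4 on N1 and the former H9 on the methyl carbon C5. In both members, H4-N1 and H9-C5 are new bonds, H4-N4 and B9-H9 are lost, and C5-N1 drops to a single bond. On each side the varied group stands next to an atom whose bonds change: its methylene carbon is bonded to N1, and C5 lies one atom beyond.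

Either member's reaction energy is a difference between the separate, relaxed molecules of the two sides: right-hand side less left-hand side; a difference of 1.0 kcal/mol or less is too close to call; above that, the lower reaction energy is the more negative or less positive one; only the medium changes; the reaction energies stay electronic and at B3LYP-D3(BJ)/def2-SVP; reactants and products keep their gas-phase structures, and the solvent model is applied to these in a single-point calculation.

The reaction energies in the gas phase are -35.3 kcal/mol (the cyanomethyl member) and -28.9 kcal/mol (the (trimethylsilyl)methyl member), so that the cyanomethyl member lies 6.4 kcal/mol lower.

The cyanomethyl member has a reaction energy of -29.0 kcal/mol in a conductor-like polarizable continuum model of toluene, the (trimethylsilyl)methyl member one of -22.7 kcal/mol; the difference comes to 6.3 kcal/mol, and the lower value belongs to the cyanomethyl member.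

Run the (trimethylsilyl)methyl member's reaction forwards and the cyanomethyl member's backwards, on paper: the energy of that exchange is the (trimethylsilyl)methyl member's reaction energy less the cyanomethyl member's.

As the medium changes, the cyanomethyl member's reaction energy shifts by +6.3 kcal/mol, the (trimethylsilyl)methyl member's by +6.2 kcal/mol; with its sign, the difference is +6.4 kcal/mol before and +6.3 kcal/mol after the change, 0.1 kcal/mol apart.

The count for this class covers 151 pairs built from 125 reactions: by size, reaction energies shift by 6.0 kcal/mol in the median and differences change by 0.3 kcal/mol; eight in ten differences change by no more than 0.6 kcal/mol; for the 95 pairs that can be ranked in the gas phase, the ranking in the conductor-like model of toluene is the same in 93, reversed in none and too close to call in 2; this pair was itself counted.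

For one more pair from the class, carry the difference in the gas phase over unchanged; eight times out of ten the difference in the conductor-like model of toluene lies within 0.6 kcal/mol of that; in 93 of the 95 ranked pairs the lower member stays the same; one reaction energy alone shifts by 6.0 kcal/mol in the median, at least double the 0.3 kcal/mol of a difference; the counts compare one setting with the other and give no verdict on the continuum model.

Held against that rule, this pair's difference changes by 0.1 kcal/mol, within the rule's 0.6 kcal/mol; in the gas phase as in the conductor-like model of toluene, the lower reaction energy belongs to the cyanomethyl member.

How often such an estimate holds was counted on some computed cases of the class; for further cases it may hold less often.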